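The case concerns two drawn reactants and one product: `C(=O)(OC(C)(C)C)NCC(=O)OCCCNC(c1c(c2ccc(Cl)nc2n(c1)C[C:4]#[CH:1])=O)=O.C1CCC(CC1)[N:2]=[N+:7]=[N-:3]>>N(C(=O)OC(C)(C)C)CC(OCCCNC(=O)c1c(=O)c2ccc(nc2n(c1)C[c:4]1[cH:1][n:2]([n:7][n:3]1)C1CCCCC1)Cl)=O`. The drawing shows a cycloaddition of an azide to a terminal alkyne that gives the 1,4-triazole. In the substrate, C1 is the terminal alkyne carbon and bears a hydrogen, while C4 is bonded to a methylene group. That methylene group is attached to a ring nitrogen of a fused bicyclic core, which also bears a chlorine, a ring carbonyl and a long amide side chain. In the cyclohexyl azide, N2 is bonded to the cyclohexyl ring, N7 is the central nitrogen and N3 is the terminal nitrogen. The new bonds are C1-N2 and C4-N3, and the product contains a five-membered triazole ring.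

The forecaster was given the drawings, the changing bonds, the method and the questions, and no number. The forecaster reasoned that the alkyne was not strongly activated. It judged that the methylene group kept the ring at a distance and that the ring nitrogen acted only as a mild inductive withdrawer. The cyclohexyl group should leave the azide behaving like a simple alkyl azide. The forecaster concluded that the barrier should stay near that of the parent systems and that bending both the azide and the alkyne would dominate its cost. The azide might sit on the heteroaromatic ring or near the amide hydrogen in the reactants. The forecaster argued that part of this attraction would be lost at the saddle point and that the barrier would be pushed up slightly. Both forming bonds were expected to be long. The forecaster reasoned that the terminal nitrogen N3 had the larger coefficient and freer access, so C4-N3 should be the shorter forming bond. The forecaster expected the cyclohexyl group on N2 to keep C1-N2 the longer one.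

Both energies and geometries were computed with OrbMol v2, a neural network potential. The potential imitates ωB97M-V/def2-TZVPD. Energies and geometries both carry a correction from a small network trained on related steps at the potential's target DFT level. The measure is gas-phase electronic energy, from the two partners' complex. The step comes with an energy change of -69.1 kcal/mol between the minima at either end. Its height appears as a 25.8 kcal/mol barrier; the blind guess of 21.0 kcal/mol for the barrier lies 4.8 kcal/mol under the calculated value. The start is one located arrangement of the partners, in one conformer, which need not be the lowest.

Turning to the bonds, the charges and the Wiberg bond orders stem from GFN2-xTB. The saddle point has C1-N2 with a bond order of 0.29 at the transition state and C4-N3 with a bond order of 0.25. The alkyne unit has C1-C4 with a bond order of 2.57, and the azide unit has N2-N7 with a bond order of 1.48 and N7-N3 with a bond order of 2.09.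

Now the distances. The product has C1-N2 of length 1.34 Å at the end of the path and a C4-N3 distance of 1.36 Å at the path's end. Next comes a C1-N2 distance of 2.07 Å in the transition structure; the guess of 2.24 Å for C1-N2 is 0.17 Å longer than the calculated value. The companion distance is a C4-N3 distance of 2.21 Å in the transition state; the guess of 2.10 Å for C4-N3 is 0.11 Å shorter than the calculated value. The guess that C4-N3 would be the shorter forming bond and C1-N2 the longer did not hold.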